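`C1C[C:6](=[O+:1][O-:9])C1.COCC[SH:7]`

Look at the two structures and begin with what sits on the atoms that react. One partner holds a four-membered ring made of carbon atoms alone. C6 belongs to that ring, so its neighbours there are two methylene groups, and outside the ring it carries a double bond to O1. O1 has a formal positive charge. O9 is bonded to O1, has a formal negative charge and carries nothing else. In the other partner, S7 carries H7 and a two-carbon chain, and that chain ends in a methoxy group.

Here is the reaction as drawn: `C1C[C:6](=[O+:1][O-:9])C1.COCC[SH:7]>>COCC[S:7][C:6]1([O:1][OH:9])CCC1`. The step drawn here, read from left to right, is an addition of the S-H bond of a single thiol molecule across a carbonyl oxide, computed in the gas phase.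

Now compare the two sides, and you can name the changes for yourself. S7 ends up on C6, so C6-S7 forms. H7 ends up on O9, so O9-H7 forms and S7-H7 breaks. C6-O1 drops to a single bond. You will also see that the product side carries no formal charges. The methoxy group and the ring carbons other than C6 appear on both sides with the same neighbours. Those three bonds around S7 and H7 are the ones to follow along the path.

Now for the path itself. Unless the sentence names something else, read every energy as electronic energy at B3LYP-D3(BJ)/def2-SVP in the gas phase and every barrier as measured from the complex of the two partners. For the bonds, by bond order is meant the Wiberg bond order in the IAO basis. The path has a single stage.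

Keep your eye on C6-S7, O9-H7 and S7-H7: the point at 1% of the stretch of the path in which the bonds change has an electronic energy at B3LYP-D3(BJ)/def2-SVP in the gas phase of 0.9 kcal/mol above the complex of the two partners, with 2.96 Å for C6-S7 (bond order 0.09), 1.78 Å for O9-H7 (0.12), 1.39 Å for S7-H7 (0.85).

Where does the transition state lie? The transition state is reached at 23% of the stretch of the path in which the bonds change. The climb to it comes out as a 1.8 kcal/mol barrier at B3LYP-D3(BJ)/def2-SVP in the gas phase, in electronic energy, above the complex of the two partners. Beside it stands a 4.3 kcal/mol barrier at ωB97M-V/def2-TZVP//B3LYP-D3(BJ)/def2-SVP in the gas phase, in electronic energy, above the complex of the two partners.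

How far have the bonds come there? Judged by how far the bond changes have come at the transition state, 20% on average (under 40% early, over 60% late), the transition state is early; the per cent of the stretch says where it lies on the way, which is another measure.

Now take the two bonds of H7. At the transition state, which of O9-H7 and S7-H7 has come further? O9-H7 and S7-H7 are about equally far along at the transition state. And along the path, do these two change one after the other or together? Along the path O9-H7 and S7-H7 change together.

Now turn again to C6-S7, O9-H7 and S7-H7: the point at 75% of the stretch of the path in which the bonds change has an electronic energy at B3LYP-D3(BJ)/def2-SVP in the gas phase of 20.7 kcal/mol below the complex of the two partners, with 2.22 Å for C6-S7 (bond order 0.77), 1.00 Å for O9-H7 (0.76), 2.16 Å for S7-H7 (0.13).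

At 75% of that stretch the path is not yet at its end: the energy there lies 13.8 kcal/mol above the minimum at the product end of the path. The calculation gives a reaction energy of -34.5 kcal/mol at B3LYP-D3(BJ)/def2-SVP in the gas phase, in electronic energy, between the minima at the two ends of the path.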